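What happens, bond by bond, when this unsaturated aldehyde meets this propenyl sulfide, and how high is the climb?

Let us start with the groups on the reacting atoms, since the drawing alone tells us a good deal. In `[CH2:4]=[CH:7][CH:1]=[O:8]`, the oxygen O8 is bonded to C1, and C1 is joined through C7 to the methylene end C4. In `C/[CH:2]=[CH:9]/Sc1ccccc1`, C2 carries a methyl group and C9 carries the sulfur of the phenylthio group. The product as drawn, `C[C@@H:2]1[CH2:4][CH:7]=[CH:1][O:8][C@H:9]1Sc1ccccc1`, holds a ring of six atoms, one of them oxygen. Two new bonds form, C4-C2 and O8-C9. C4-C7, C1-O8 and C2-C9 each drop to a single bond, and C7-C1 rises to a double bond.

As drawn, from left to right, this step is a hetero-Diels-Alder reaction of a heterodiene with an alkene.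

The group on the alkene carbon without the donor sits under the heterodiene's two inner atoms, and the donor group on the alkene points away from them.

Now think as someone would who has only these structures. The forecaster reasoned that the sulfur group would polarize the alkene. In the forecaster's view, C2 should be the nucleophilic end and C4 the electrophilic end. The forecaster expected the strongest orbital interaction at C4-C2, so that bond should change before O8-C9. The forecaster reasoned that sulfur would assist O8-C9 through cationic character at C9, but that no discrete intermediate would form. The forecaster concluded that the path should run in one stage. The forecaster reasoned that O8-C9 would still be long at the transition state, so that point should come early. The forecaster judged that the favourable polarization would also bear on the height of the barrier.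

With those expectations in mind, we can walk along the path. In the calculation, unless something else is named, an energy here is an electronic energy at B3LYP-D3(BJ)/def2-SVP in the gas phase and a barrier is counted from the complex of the two partners. The path computed for this step runs through the endo saddle point. Endo and exo go by the alkene's methyl group here, and not by its thioether group. Charges are IAO charges and bond orders are Wiberg bond orders in the IAO basis.

Keep your eye on C4-C2 and O8-C9 from here on. 3% into the stretch of the path in which the bonds change, the electronic energy at B3LYP-D3(BJ)/def2-SVP in the gas phase stands at 8.5 kcal/mol above the complex of the two partners; C4-C2 is 2.54 Å long (bond order 0.09), O8-C9 is 2.71 Å long (0.03).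

Where does the transition state lie? The transition state is reached at 36% of the stretch of the path in which the bonds change. The blind forecast that the transition state would be early holds: early or late is judged here by the bond orders: on average the two forming bonds have come 35% of their way at the transition state (early under 40%, late over 60%), which makes it early; the place on the way, in per cent of the stretch, is a second measure.

How high is that point? The calculation gives a barrier that comes to 24.1 kcal/mol in electronic energy above the complex of the two partners at ωB97M-V/def2-TZVP//B3LYP-D3(BJ)/def2-SVP in the gas phase, beside a barrier that comes to 18.5 kcal/mol in electronic energy above the complex of the two partners at B3LYP-D3(BJ)/def2-SVP in the gas phase. The blind forecast of 21.0 kcal/mol for the barrier in electronic energy above the complex of the two partners at B3LYP-D3(BJ)/def2-SVP in the gas phase turned out 2.5 kcal/mol too high.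

Do the two new bonds change together or one after the other? The blind forecast that C4-C2 would change before O8-C9 along the path holds: along the path O8-C9 lags behind C4-C2. In figures, C4-C2 is half changed at 35% of the stretch of the path in which the bonds change, and O8-C9 is half changed at 68% of that stretch. As for the form of the whole path, the blind forecast that the path would run in one stage holds: the path runs in one stage.

Now look again at C4-C2 and O8-C9. 98% into the stretch of the path in which the bonds change, the electronic energy at B3LYP-D3(BJ)/def2-SVP in the gas phase stands at 9.9 kcal/mol below the complex of the two partners; C4-C2 is 1.55 Å long (bond order 0.97), O8-C9 is 1.58 Å long (0.84).

The path goes on beyond the point at 98% of that stretch: the energy there is still 15.3 kcal/mol above the minimum at the product end of the path. The calculation finds a reaction energy that comes to -25.2 kcal/mol in electronic energy between the minima at the two ends of the path at B3LYP-D3(BJ)/def2-SVP in the gas phase.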